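`CC(C)(C)[C@@H:7]1[CH:3]=[CH:6][CH2:9][N:4]=[N:8]1`

Both reactions start from the same six-membered ring, made of C7, C3, C6, C9, N4 and N8, with a double bond between C3 and C6 and another between N4 and N8. Both end the same way as well. C7-N8 and C9-N4 break and the two nitrogens leave as dinitrogen. N4-N8 rises to a triple bond, C7-C3 rises to a double bond, C6-C9 rises to a double bond, and C3-C6 drops to a single bond, which leaves a diene.

One thing differs: the group on C7, which is tert-butyl in `CC(C)(C)[C@@H:7]1[CH:3]=[CH:6][CH2:9][N:4]=[N:8]1` and 3-furyl in `[CH:6]1=[CH:3][C@H:7](c2ccoc2)[N:8]=[N:4][CH2:9]1`. That group sits directly on a reacting atom. C7 loses its bond to N8. C9, the other carbon that loses a bond to nitrogen, carries two hydrogens in both molecules.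

What has to be known before anything can be said about this group? How high is the barrier in each member? Does C7-N8, at the carbon with the group, look different at the transition state? Does C9-N4, at the carbon with two hydrogens, look different too?

What follows is electronic energy at ωB97M-V/def2-TZVP on geometries from B3LYP-D3(BJ)/def2-SVP in the gas phase wherever nothing else is named, with each barrier counted from the reactant at its lowest located minimum. In the calculation, going from the 3-furyl member to the tert-butyl member raises the barrier in electronic energy above the reactant at its lowest located minimum at ωB97M-V/def2-TZVP//B3LYP-D3(BJ)/def2-SVP in the gas phase by 2.9 kcal/mol, from 9.3 kcal/mol to 12.2 kcal/mol. Does that gap hang on the method? The barrier in electronic energy above the reactant at its lowest located minimum at B3LYP-D3(BJ)/def2-SVP in the gas phase for the 3-furyl member, 5.8 kcal/mol, is lower than that for the tert-butyl member, 9.0 kcal/mol.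

Now the saddle points themselves. By bond order is meant the Wiberg bond order in the IAO basis, by charge the IAO charge, at B3LYP-D3(BJ)/def2-SVP. Start with the bond on the carbon that bears the group: C7-N8 at the transition state of the tert-butyl member, 1.85 Å, is shorter than that bond at the transition state of the 3-furyl member, 1.91 Å. And the bond at the methylene end of the ring? C9-N4 at the transition state of the tert-butyl member, 1.82 Å, is longer than that bond at the transition state of the 3-furyl member, 1.69 Å.

To see how evenly the two bonds change, each member has to be read on its own. C7-N8 at the transition state of the tert-butyl member, 1.85 Å, and C9-N4, 1.82 Å, are about the same, and at the transition state of the tert-butyl member, C7-N8 and C9-N4 are about equally far along. For the other member, C7-N8 at the transition state of the 3-furyl member, 1.91 Å, is longer than C9-N4, 1.69 Å.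

Where on the path do these saddle points stand? The transition state is early in both members. What charge sits on C7, the carbon bearing the group? The charge on C7 at the transition state of the 3-furyl member, -0.09 e, is more negative than that at the transition state of the tert-butyl member, -0.06 e. Turning to the nitrogens, the two members are about the same in the charge on N4 and the charge on N8, all at the transition state.

Where does the step end? The reaction energy in electronic energy between the separate, relaxed molecules of the two sides at ωB97M-V/def2-TZVP//B3LYP-D3(BJ)/def2-SVP in the gas phase for the tert-butyl member, -36.5 kcal/mol, is higher than that for the 3-furyl member, -42.2 kcal/mol.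

Which distance at the transition state goes along with the barrier in this pair?

In this pair the lower barrier in electronic energy above the reactant at its lowest located minimum at ωB97M-V/def2-TZVP//B3LYP-D3(BJ)/def2-SVP in the gas phase goes with the shorter C9-N4 distance at the transition state.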